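In `FC(F)(F)[C:7]#[CH:5].Cl[B:1](c1ccccc1)[Cl:6]>>FC(F)(F)/[C:7](=[CH:5]/[Cl:6])[B:1](Cl)c1ccccc1`, which of the two new bonds has come further at the transition state, C7-B1 or C5-Cl6? The step drawn here, read from left to right, is a haloboration of an alkyne, boron and the halogen adding to one side over four centres. Partner A is `[CH:5]#[C:7]C(F)(F)F`, which bears C5 and C7, and partner B is `Cl[B:1]([Cl:6])c1ccccc1`, which bears B1 and Cl6. C7 bears the trifluoromethyl group and C5 bears the terminal hydrogen. B1 bears the phenyl ring and two chlorine atoms. Two bonds form, C7-B1 and C5-Cl6, and B1-Cl6 breaks; C7-C5 drops to a double bond. Cl6 travels from boron to C5, and boron settles on the carbon that carries the trifluoromethyl group. How long are the three bonds at the saddle point, how far has each come, and how high is the barrier?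

Charges are IAO charges and bond orders are Wiberg bond orders in the IAO basis, at B3LYP-D3(BJ)/def2-SVP. The optimised saddle point has 1.76 Å for C7-B1 and 2.45 Å for C5-Cl6 and 1.95 Å for B1-Cl6 at the transition state. The bond that breaks starts from a B1-Cl6 distance of 1.77 Å at the reactant end of the path. The new bonds end at a C7-B1 distance of 1.58 Å at the product end of the path and a C5-Cl6 distance of 1.74 Å. In terms of bond order, C7-B1 has covered 61% of the way to its product bond order at the transition state, and C5-Cl6 has covered 23% of the way to its product bond order. For the bond that breaks, B1-Cl6 has covered 32% of the way to its product bond order. The opening question now has its answer: at the transition state, C7-B1 is further along than C5-Cl6, and at the transition state, C7-B1 is further along than B1-Cl6. Along the path C5-Cl6 and B1-Cl6 change together. On average the three forming and breaking bonds stand at 39% of their change in bond order at the transition state, and the transition state is early. In the calculation, the path runs in one stage.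

Which partner gives electrons? Partner A has given up 0.21 e of charge at the transition state, and partner B has taken up 0.21 e of charge at the transition state. What does it cost to bend each partner into shape? Here the level is ωB97M-V/def2-TZVP//B3LYP-D3(BJ)/def2-SVP in the gas phase, energies are told in free energy (harmonic, 1 atm) and a barrier is measured from the separated molecules, save where something else is named. The electronic distortion energy of partner B at B3LYP-D3(BJ)/def2-SVP in the gas phase, 21.9 kcal/mol, is larger than that of partner A, 14.0 kcal/mol. The contact between them brings an electronic interaction energy of -16.6 kcal/mol between the two distorted partners at the transition state at B3LYP-D3(BJ)/def2-SVP in the gas phase. How high is the barrier, then? The calculation arrives at a barrier of 35.3 kcal/mol above the separated molecules, in free energy (harmonic, 1 atm) at ωB97M-V/def2-TZVP//B3LYP-D3(BJ)/def2-SVP in the gas phase. The step ends with a -7.6 kcal/mol reaction energy between the separate, relaxed molecules of the two sides, in free energy (harmonic, 1 atm) at ωB97M-V/def2-TZVP//B3LYP-D3(BJ)/def2-SVP in the gas phase.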